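A forecaster who has only the drawn structures can see which atoms are bonded and which bonds must change, but no energy and no distance from any calculated geometry. The reaction as drawn is `Cc1nc(c([c:1]([Cl:6])n1)-c1ccc(OC(F)(F)F)cc1)NC1CCCC1.C[S-:4]>>[S:4]([c:1]1nc(nc(c1-c1ccc(OC(F)(F)F)cc1)NC1CCCC1)C)C.[Cl-:6]`. The step is an attack of an anionic nucleophile on a halogen-bearing aromatic carbon. The ring that carries C1 holds two nitrogen atoms, one of them bonded directly to C1. The other ring neighbour of C1 bears an aryl ring with a trifluoromethoxy group, and the next ring carbon bears a cyclopentylamino group. A methyl group stands on the ring carbon between the two nitrogen atoms. The substrate is neutral, and the methanethiolate carries its negative charge on S4. The new bond C1-S4 forms, and C1-Cl6 breaks, so that Cl6 leaves as chloride.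

The forecaster reasoned that the two ring nitrogen atoms should activate C1. It expected the cyclopentylamino group to make the ring a poorer electrophile. The methyl group was expected to add a small further donation. The forecaster expected the twisted aryl ring to shield C1 partly. The trifluoromethoxy group should withdraw only slightly. The forecaster reasoned that the bare anion should be reactive. It also reasoned that some binding between the two partners would have to be given up to reach C1. The forecaster judged that the poorer electrophile and the lost binding should push the barrier up. For the transition state, the forecaster pictured the new bond to sulfur as substantially formed but longer than in the product. It expected the bond to chlorine to be stretched moderately beyond its length in the reactant.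

Behind both energies and geometries stands OrbMol v2, a neural network potential. Energies are gas-phase free energy (298 K, 1 atm, low modes treated after Grimme), measured from the partners' complex, unless said otherwise. The calculation shows a 7.3 kcal/mol barrier. The blind guess of 16.0 kcal/mol for the barrier came out 8.7 kcal/mol too high. The overall step carries a reaction energy of -41.0 kcal/mol, from start to end of the path, the products staying together as one complex. The path was followed from a single initial conformer.

The next question concerns the two changing bonds in the saddle-point structure. The charges and the Wiberg bond orders are from GFN2-xTB. These bonds show a bond order of 0.37 for C1-S4 at the saddle point and a bond order of 0.91 for C1-Cl6. For the forming bond, the optimised geometries give a C1-S4 distance of 1.77 Å at the end of the path and a C1-S4 distance of 2.45 Å at the saddle point. The forecast of 2.20 Å for C1-S4 lay 0.25 Å too short. The breaking bond shows a C1-Cl6 distance of 1.74 Å in the path's first minimum and a C1-Cl6 distance of 1.78 Å at the transition state. The guess of 2.00 Å for C1-Cl6 lay 0.22 Å too long. The potential approximates ωB97M-V with def2-TZVPD. One shift fitted to DFT on related steps lowered the energy of the saddle point by three tenths of a kcal/mol.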